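`Br[C:8](=[CH2:4])[CH:9]=[O:5].C1[CH:3]=[CH:1]1>>Br[C:8]1=[CH:9][O:5][C@H:1]2C[C@H:3]2[CH2:4]1`

`CC[C:8](=[CH2:4])[CH:9]=[O:5].C1[CH:3]=[CH:1]1>>CC[C:8]1=[CH:9][O:5][C@H:1]2C[C@H:3]2[CH2:4]1`

The pair shown is made of two reactions of a single class: from left to right as drawn, a hetero-Diels-Alder reaction of a heterodiene with an alkene each time.

Both reactions have the same partner on the left-hand side: a three-membered carbon ring with a double bond between C3 and C1. Beside it, in the bromo member and the ethyl member alike, stands an open chain of C4, C8, C9 and O5, an aldehyde with double bonds at C4-C8 and C9-O5. The right-hand side of each reaction holds one molecule, in which a six-membered ring of C4, C8, C9, O5, C1 and C3 is fused to the three-membered ring. Two bonds are new: C4-C3 and O5-C1. C3-C1, C4-C8 and C9-O5 each drop to a single bond, and C8-C9 rises to a double bond. The one group changed is a bromine atom in the bromo member and an ethyl group in the ethyl member. On both sides of each reaction, it stands directly on C8, an atom whose bonds change.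

Which member has the lower, that is the more negative, reaction energy is said only for differences above 1.0 kcal/mol; both reaction energies are defined alike: the difference between the separate, relaxed molecules of the two sides, with the left-hand side subtracted; in the solvent model no structure is relaxed again: reactants and products stand as optimised in the gas phase; the level B3LYP-D3(BJ)/def2-SVP and electronic energy are common to the four reaction energies.

The bromo member's reaction energy in the gas phase amounts to -58.2 kcal/mol, the ethyl member's to -54.7 kcal/mol; the two differ by 3.5 kcal/mol, with the bromo member the lower.

Taken in a conductor-like polarizable continuum model of acetonitrile, the reaction energy is -54.9 kcal/mol in the bromo member's case and -52.0 kcal/mol in the ethyl member's; the two differ by 2.9 kcal/mol, with the bromo member the lower.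

Run the ethyl member's reaction forwards and the bromo member's backwards, on paper: the energy of that exchange is the ethyl member's reaction energy less the bromo member's.

The shifts from the gas phase to the conductor-like model of acetonitrile are +3.3 kcal/mol (the bromo member) and +2.7 kcal/mol (the ethyl member); the difference was +3.5 kcal/mol and becomes +2.9 kcal/mol: a change of 0.6 kcal/mol.

The count for this class covers 112 pairs built from 141 reactions: signs aside, the median is 2.4 kcal/mol for a reaction energy's shift and 0.6 kcal/mol for a difference's change, and 1.3 kcal/mol bounds the change in eight pairs out of ten; a lower member is named in the gas phase in 76 pairs; in the conductor-like model of acetonitrile that member stays lower in 73, gives way in none, and the call is too close in 3; that count includes this pair.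

If a further pair from the class is to be judged, estimate the difference in the conductor-like model of acetonitrile by the one in the gas phase; eight times out of ten the two lie within 1.3 kcal/mol; the ranking is kept in 73 of 76 ranked pairs; single reaction energies are shifted at least twice as much, 2.4 kcal/mol against 0.6 kcal/mol in the median; what is measured is the change of medium, not the error of the continuum model.

For this pair the rule is off by 0.6 kcal/mol, a miss within the 1.3 kcal/mol that covers eight pairs in ten; the ranking is the same both times: the bromo member lies lower in the gas phase and in the conductor-like model of acetonitrile.

How often such an estimate holds was counted on some computed cases of the class; for further cases it may hold less often.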